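`Fc1ccc([C@@H:1]2[CH2:4][CH:9]=[N:8]2)cc1>>Fc1ccc(/[CH:1]=[N:8]/[CH:9]=[CH2:4])cc1`

`c1cc([C@H:1]2[N:8]=[CH:9][CH2:4]2)ccn1>>c1cc(/[CH:1]=[N:8]/[CH:9]=[CH2:4])ccn1`

One class holds both reactions shown: taken from left to right as drawn, either one is a four-electron ring opening of a 1-azetine.

Both the 4-fluorophenyl member and the 4-pyridyl member share the same core atoms, C1, C4, C9 and N8. On the left-hand side of each reaction, these four atoms make up a four-membered ring, with C1 bonded to C4 and N8, and C9 bonded to C4 and double-bonded to N8. On the right-hand side of each stands an open chain, C1, N8, C9, C4, with C4 as its methylene end. The bond changes are the same in both members. C4-C1 breaks. N8-C1 rises to a double bond. C4-C9 rises to a double bond. C9-N8 drops to a single bond. The one group changed is the ring attached to C1. In the 4-fluorophenyl member, it is a benzene ring with fluorine at the position opposite C1. In the 4-pyridyl member, it is a pyridine ring with its nitrogen at that opposite position. On both sides of each reaction, this ring sits directly on C1, an atom whose bonds change. The fluorine-bearing carbon and the pyridine nitrogen are three bonds away from the ring carbon attached to C1, and bonded to none of the atoms whose bonds change.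

A difference of 1.0 kcal/mol or less is too close to call; above that, the lower reaction energy is the more negative or less positive one; one definition serves both members: right-hand side less left-hand side, taken between the reactant and the product, each at its lowest located minimum; the four numbers rest on the structures optimised at B3LYP-D3(BJ)/def2-SVP, on which the harmonic frequencies are computed at the same level; the level B3LYP-D3(BJ)/def2-SVP and the gas phase are common to the four reaction energies; each free energy is that of ideal gases at 1 atm and 298.15 K.

In electronic energy the reaction energy of the 4-fluorophenyl member is -16.2 kcal/mol and that of the 4-pyridyl member -14.6 kcal/mol: the 4-fluorophenyl member is lower in reaction energy by 1.6 kcal/mol.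

In free energy the 4-fluorophenyl member shows a reaction energy of -17.0 kcal/mol, the 4-pyridyl member one of -15.6 kcal/mol: a difference of 1.4 kcal/mol, and the 4-fluorophenyl member lies lower.

The difference, the 4-pyridyl member's reaction energy less the 4-fluorophenyl member's, is what a formal exchange would cost or give: the 4-pyridyl member's reaction forwards together with the 4-fluorophenyl member's backwards.

The shifts from electronic energy to free energy are -0.8 kcal/mol (the 4-fluorophenyl member) and -1.0 kcal/mol (the 4-pyridyl member); with its sign, the difference is +1.6 kcal/mol before and +1.4 kcal/mol after the change, 0.2 kcal/mol apart.

In this class, where 313 pairs of 264 reactions are counted, a reaction energy shifts by 1.5 kcal/mol in the median, a difference by 0.4 kcal/mol (sizes only); eight in ten differences change by 1.0 kcal/mol at most; for the 232 pairs that can be ranked in electronic energy, the ranking in free energy is the same in 198, reversed in none and too close to call in 34; the pairs counted for the class include this pair.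

Given a further pair from this class, take the difference in free energy to be its value in electronic energy: within 1.0 kcal/mol of that value eight times out of ten; in 198 of the 232 ranked pairs the lower member stays the same; one reaction energy alone shifts by 1.5 kcal/mol in the median, at least double the 0.4 kcal/mol of a difference; the accuracy of the harmonic treatment is not what these counts test.

This pair: a change of 0.2 kcal/mol in the difference, within the 1.0 kcal/mol that covers eight pairs in ten; the 4-fluorophenyl member stays the lower member, in electronic energy and in free energy.

How often such an estimate holds was counted on some computed cases of the class; for further cases it may hold less often.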